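Bonds that have to go in `C[Si](C)(C)O[C:7]1=[CH:5][CH2:1][N:6]=[N:8][C@H:3]1C>>C[Si](C)(C)O/[C:7](=[CH:3]\C)[CH:5]=[CH2:1].[N:8]#[N:6]`: C3-N8 and C1-N6. As drawn, from left to right, this step is a retro-Diels-Alder loss of dinitrogen from a 3,6-dihydropyridazine to a diene.

The reactant is a six-membered ring; going round it gives C7, C5, C1, N6, N8, C3 and back to C7. Two of the ring atoms are nitrogens, N6 and N8, joined by a double bond. C7 and C5 are joined by the other double bond of the ring. The two ring carbons bonded to nitrogen are C1 and C3. C1 is a methylene carbon bearing two hydrogens. C3 bears one hydrogen and a methyl group, and it is the one stereocentre drawn. C5 bears one hydrogen. C7 bears the trimethylsilyloxy group, attached through oxygen, and carries no hydrogen.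

All six ring bonds change. C3-N8 breaks and C1-N6 breaks. N6-N8 rises to a triple bond. C3-C7 rises to a double bond, C5-C1 rises to a double bond, and C7-C5 drops to a single bond. These last four keep their atoms and change in order alone. Outside the ring, the bond from C7 to oxygen, the trimethylsilyl group, the methyl group on C3 and all the hydrogens stay as drawn.

What is new on the product side is dinitrogen and an open-chain diene. In the diene, C1 is a terminal methylene, C3 carries its hydrogen and methyl group on a double bond, and C7 carries the oxygen on a double bond as well; C3 is a stereocentre in the reactant alone.

B3LYP-D3(BJ)/def2-SVP for energies, geometries and harmonic frequencies alike, an ideal gas at 298.15 K and 1 atm; in this class one molecule passes through the saddle point, and barriers count from the reactant at its lowest located minimum. The Gibbs free energy of activation is the electronic barrier plus the changes in zero-point energy and thermal enthalpy, plus the entropy term, which is minus the temperature times the change in entropy. This reaction's barrier: 9.2 kcal/mol in electronic energy, 7.5 kcal/mol in free energy; the correction is -1.7 kcal/mol. One molecule keeps its translation and nearly all its rotation: the entropy term alone comes to -0.1 kcal/mol. Four in five of 337 counted reactions of the class show a correction from -2.3 kcal/mol to -1.3 kcal/mol, median -1.9 kcal/mol; here it lies inside that range. Taking 1.9 kcal/mol off the electronic barrier of each of these reactions gave the one in free energy to within 0.6 kcal/mol in at least four cases in five: the margin to keep. What the median correction gives here, 7.3 kcal/mol, misses the computed 7.5 kcal/mol by 0.2 kcal/mol: inside the margin.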